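`[CH2:3]=[N+:9]=[N-:5].FC(F)(F)[C:8]#[N:2]>>FC(F)(F)[C:8]1=[N:2][N:5]=[N:9][CH2:3]1`

`[CH2:3]=[N+:9]=[N-:5].COC[C:8]#[N:2]>>COC[C:8]1=[N:2][N:5]=[N:9][CH2:3]1`

Read from left to right, both reactions drawn here are of one class: each is a 1,3-dipolar cycloaddition of a diazo compound to a cyano group.

Common to the trifluoromethyl member and the methoxymethyl member is diazomethane, a chain of the methylene carbon C3, the central nitrogen N9 and the terminal nitrogen N5, with a formal positive charge on N9 and a formal negative charge on N5. Its partner in each reaction carries a cyano group, in which C8 is triple-bonded to N2. Two bonds form, C3-C8 and N5-N2. No bond breaks outright: C3-N9 drops to a single bond, and C8-N2 drops to a double bond. The one group that is changed stands directly on C8, an atom that gains a bond: a trifluoromethyl group in the trifluoromethyl member, a methoxymethyl group in the methoxymethyl member. It lies outside the new ring. Each product is an uncharged five-membered ring of C8, N2, N5, N9 and C3, drawn with double bonds at C8-N2 and N9-N5 and a methylene group at C3.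

The barriers are given at B3LYP-D3(BJ)/def2-SVP, in the gas phase, all of them; either member's barrier starts from the separated molecules; a gap is called only where it is larger than 1.0 kcal/mol; no structure is optimised anew for the other kind of energy: geometries and harmonic frequencies are those of B3LYP-D3(BJ)/def2-SVP; the free energies are for 298.15 K, each molecule taken as an ideal gas at 1 atm; from two separated molecules a barrier in free energy also counts the free motion that is lost when the two move as one at the saddle point, which the electronic energy leaves out.

The trifluoromethyl member's barrier stands at 7.3 kcal/mol and the methoxymethyl member's at 14.1 kcal/mol in electronic energy; the gap is 6.8 kcal/mol, and the lower barrier is the trifluoromethyl member's.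

The trifluoromethyl member comes to a barrier of 19.4 kcal/mol in free energy, the methoxymethyl member to one of 27.3 kcal/mol; the gap is 7.9 kcal/mol, and the lower barrier is the trifluoromethyl member's.

The barriers move by +12.1 kcal/mol for the trifluoromethyl member and by +13.2 kcal/mol for the methoxymethyl member between electronic energy and free energy; the gap, the methoxymethyl member's barrier less the trifluoromethyl member's, goes from +6.8 kcal/mol to +7.9 kcal/mol: a move of 1.1 kcal/mol.

With 32 pairs of 31 reactions of this class counted, the same change of the kind of energy moves a barrier by 13.7 kcal/mol in the median and a pair's gap by 0.7 kcal/mol, sizes without sign; eight of ten gaps move by 1.2 kcal/mol or less; the order that is called in electronic energy, in 23 pairs, stands in free energy in 17, is turned round in none and is too close to call in 6; the count takes in this pair too.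

When a further pair of the class is taken up, take the gap in electronic energy as the estimate of the gap in free energy, usually to within 1.2 kcal/mol; a barrier by itself moves by 13.7 kcal/mol in the median, at least twice as far as a gap (0.7 kcal/mol); none of these numbers says how accurate the harmonic treatment is.

This pair's gap moves by 1.1 kcal/mol, within the allowance of 1.2 kcal/mol; the trifluoromethyl member has the lower barrier in electronic energy and in free energy alike: the order holds.

How often such an estimate holds was counted on some computed cases of the class; for further cases it may hold less often.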